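`Clc1ccccc1[N+:6]#[C-:5].CO[c:7]1[n:3][n:2][c:4](OC)[n:1][n:10]1`

Question: for the step below, how high is the barrier, and how far does that number differ from level to level on the same set of optimised structures?

The tetrazine is a six-membered ring with a methoxy group on each of its two carbons, C7 and C4. These two carbons are not neighbours: C7 is bonded to N3 and N10, C4 to N2 and N1, while N3 is bonded to N2 and N10 to N1. The isocyanide carbon C5 is terminal and bonded only to N6, and N6 carries a chlorophenyl ring, with the chlorine on the carbon next to the one bonded to N6. The reaction as drawn is `Clc1ccccc1[N+:6]#[C-:5].CO[c:7]1[n:3][n:2][c:4](OC)[n:1][n:10]1>>CO[C@@:7]12[C:5](=[N:6]c3ccccc3Cl)[C@@:4](OC)([N:2]=[N:3]1)[N:1]=[N:10]2`. Two bonds form, C5-C7 and C5-C4, so C5 ends up bonded to both ring carbons, and each of these keeps its methoxy group. The product is drawn with double bonds at N10-N1, N2-N3 and C5-N6. As drawn, from left to right, this step is a [4+1] cycloaddition of an isocyanide to a 1,2,4,5-tetrazine.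

The saddle point and the minima on both sides were optimised at B3LYP-D3(BJ)/def2-SVP, and each other level is a single point on those structures. How high is the saddle point at the level of the optimisation? What does each of the four single points give for it, and what for the reaction energy? Energies are given in electronic energy at B3LYP-D3(BJ)/def2-SVP in the gas phase and a barrier is counted from the separated molecules, unless something else is named.

The optimisation level itself places the step at a barrier of 16.2 kcal/mol at B3LYP-D3(BJ)/def2-SVP in the gas phase, in electronic energy, above the separated molecules. The first single point gives a barrier of 23.0 kcal/mol at B3LYP/6-31G(d)//B3LYP-D3(BJ)/def2-SVP in the gas phase, in electronic energy, above the separated molecules. Next comes a barrier of 18.5 kcal/mol at ωB97X-D/def2-SVP//B3LYP-D3(BJ)/def2-SVP in the gas phase, in electronic energy, above the separated molecules. The third single point has a barrier of 22.3 kcal/mol at ωB97X-D/def2-TZVP//B3LYP-D3(BJ)/def2-SVP in the gas phase, in electronic energy, above the separated molecules. The fourth gives a barrier of 20.6 kcal/mol at ωB97M-V/def2-TZVP//B3LYP-D3(BJ)/def2-SVP in the gas phase, in electronic energy, above the separated molecules.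

Now the reaction energies, with the levels taken in the same sequence. The optimisation level has a 2.9 kcal/mol reaction energy at B3LYP-D3(BJ)/def2-SVP in the gas phase, in electronic energy, between the separate, relaxed molecules of the two sides. The first single point comes to a 10.3 kcal/mol reaction energy at B3LYP/6-31G(d)//B3LYP-D3(BJ)/def2-SVP in the gas phase, in electronic energy, between the separate, relaxed molecules of the two sides. Next stands a 0.3 kcal/mol reaction energy at ωB97X-D/def2-SVP//B3LYP-D3(BJ)/def2-SVP in the gas phase, in electronic energy, between the separate, relaxed molecules of the two sides. The third single point has a 4.1 kcal/mol reaction energy at ωB97X-D/def2-TZVP//B3LYP-D3(BJ)/def2-SVP in the gas phase, in electronic energy, between the separate, relaxed molecules of the two sides. The fourth comes to a 0.9 kcal/mol reaction energy at ωB97M-V/def2-TZVP//B3LYP-D3(BJ)/def2-SVP in the gas phase, in electronic energy, between the separate, relaxed molecules of the two sides.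

How far does each single point lie from the barrier at the level of the optimisation? For the first, in electronic energy in the gas phase, the change from B3LYP-D3(BJ)/def2-SVP to B3LYP/6-31G(d)//B3LYP-D3(BJ)/def2-SVP raises the barrier, counted from the separated molecules, by 6.8 kcal/mol. For the second, in electronic energy in the gas phase, the change from B3LYP-D3(BJ)/def2-SVP to ωB97X-D/def2-SVP//B3LYP-D3(BJ)/def2-SVP raises the barrier, counted from the separated molecules, by 2.3 kcal/mol. For the third, in electronic energy in the gas phase, the change from B3LYP-D3(BJ)/def2-SVP to ωB97X-D/def2-TZVP//B3LYP-D3(BJ)/def2-SVP raises the barrier, counted from the separated molecules, by 6.1 kcal/mol. For the fourth, in electronic energy in the gas phase, the change from B3LYP-D3(BJ)/def2-SVP to ωB97M-V/def2-TZVP//B3LYP-D3(BJ)/def2-SVP raises the barrier, counted from the separated molecules, by 4.4 kcal/mol.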